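`C[C:10](C)=[CH:6][N+](=O)[O-].Clc1ccc([C:7](=[O:5])[O:8][OH:9])cc1>>C[C:10]1(C)[C@H:6]([N+](=O)[O-])[O:9]1.Clc1ccc([C:7]([OH:5])=[O:8])cc1`

`C[C:10](C)=[CH:6]Br.Clc1ccc([C:7](=[O:5])[O:8][OH:9])cc1>>C[C:10]1(C)[C@H:6](Br)[O:9]1.Clc1ccc([C:7]([OH:5])=[O:8])cc1`

Taken from left to right as drawn, the one reaction is an epoxidation of an alkene by a peracid (the Prilezhaev reaction) and so is the other.

The nitro member and the bromo member differ in one group, the group on C6: a nitro group, bonded through its nitrogen atom, in the nitro member, and a bromine atom in the bromo member. On the left-hand side of each reaction stand an alkene and a peracid. The alkene has the double bond C10-C6, with two methyl groups on C10 and, on C6, one hydrogen atom and the group that varies. The peracid has a para-chlorophenyl ring on C7, the carbonyl oxygen O5 on C7, and the peroxy chain from C7 through O8 to O9, which bears H9. On the right-hand side of each reaction stand an epoxide and a carboxylic acid. The epoxide is a three-membered ring of two carbon atoms and one oxygen atom. Its ring atoms are C10, C6 and O9. In the acid, the former H9 is bonded to O5. The right-hand side has the new bonds C10-O9, C6-O9 and H9-O5; O9-H9 and O9-O8 are gone. C10-C6 drops to a single bond, O8-C7 rises to a double bond, and C7-O5 drops to a single bond. On both sides the group that varies stands on C6, itself an atom whose bonds change: on the left a carbon atom of the double bond, on the right a ring carbon bonded to O9.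

For both members the reaction energy is taken between the separate, relaxed molecules of the two sides, right-hand side less left-hand side; reactants and products keep their gas-phase structures, and the solvent model is applied to these in a single-point calculation; what is compared throughout is the electronic reaction energy at B3LYP-D3(BJ)/def2-SVP; which member has the lower, that is the more negative, reaction energy is said only for differences above 1.0 kcal/mol.

For the reaction energy in the gas phase the calculation returns -50.1 kcal/mol for the nitro member and -51.3 kcal/mol for the bromo member; the bromo member's reaction energy is the lower of the two, by 1.2 kcal/mol.

The reaction energies in a conductor-like polarizable continuum model of acetonitrile are -51.9 kcal/mol (the nitro member) and -54.1 kcal/mol (the bromo member): a difference of 2.2 kcal/mol, and the bromo member lies lower.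

The difference, the bromo member's reaction energy less the nitro member's, is itself a reaction energy: that of a formal exchange, the bromo member's reaction run forwards and the nitro member's run backwards.

The shifts from the gas phase to the conductor-like model of acetonitrile are -1.8 kcal/mol (the nitro member) and -2.8 kcal/mol (the bromo member); with its sign, the difference is -1.2 kcal/mol before and -2.2 kcal/mol after the change, 1.0 kcal/mol apart.

For 570 pairs from 412 reactions of the class, a reaction energy shifts by 2.7 kcal/mol in the median, a difference by 0.3 kcal/mol (sizes only); eight in ten differences change by 0.8 kcal/mol at most; a lower member is named in the gas phase in 314 pairs; in the conductor-like model of acetonitrile that member stays lower in 288, gives way in none, and the call is too close in 26; this pair was itself counted.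

On a further pair from this class, the difference in the gas phase serves as the estimate in the conductor-like model of acetonitrile, to within 0.8 kcal/mol eight times out of ten; the ranking is kept in 288 of 314 ranked pairs; for a single reaction energy the median shift is 2.7 kcal/mol, two times the difference's 0.3 kcal/mol or more; agreement between the two settings is counted; the accuracy of the continuum model is a separate matter.

This pair's own difference changes by 1.0 kcal/mol between the two settings, outside the rule's 0.8 kcal/mol; the bromo member stays the lower member, in the gas phase and in the conductor-like model of acetonitrile.

How often such an estimate holds was counted on some computed cases of the class; for further cases it may hold less often.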